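Student: When I quote the barrier of this step, which number am I actually quoting?

Tutor: Start with the bonds, as drawn in `N#C[c:4]1[cH:7][cH:3]o[cH:6]1.c1coc([CH:2]=[S:9])n1>>N#C[C:4]1=[CH:7][C@@H:3]2O[C@H:6]1[C@@H:2](c1ncco1)[S:9]2`. C6-C2 and C3-S9 are the two bonds to make. C2-S9 drops to a single bond, and so do C6-C4 and C7-C3, while C4-C7 rises to a double bond. At the transition state the reacting atoms form a ring of six atoms, in an exo shape. The step drawn here, read from left to right, is a hetero-Diels-Alder reaction of a diene with a thiocarbonyl compound.

Your question now splits in two. In which kind of energy do we place the saddle point, and from which zero do we count? Here the level is ωB97M-V/def2-TZVP//B3LYP-D3(BJ)/def2-SVP in the gas phase, energies are told in electronic energy and a barrier is measured from the separated molecules, save where something else is named. The calculation places the saddle point at an 8.9 kcal/mol barrier in electronic energy above the separated molecules at ωB97M-V/def2-TZVP//B3LYP-D3(BJ)/def2-SVP in the gas phase. Every other number here belongs to that same saddle point.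

Let us walk through the kinds of energy, one term at a time. Zero-point energy brings us to a 9.9 kcal/mol barrier in electronic energy with zero-point energy above the separated molecules at ωB97M-V/def2-TZVP//B3LYP-D3(BJ)/def2-SVP in the gas phase. Enthalpy comes next, with a 9.5 kcal/mol barrier in enthalpy above the separated molecules at ωB97M-V/def2-TZVP//B3LYP-D3(BJ)/def2-SVP in the gas phase. For free energy the saddle point carries a 22.7 kcal/mol barrier in free energy (harmonic, 1 atm) above the separated molecules at ωB97M-V/def2-TZVP//B3LYP-D3(BJ)/def2-SVP in the gas phase. Grimme's treatment of low modes gives each vibration an entropy between that of a harmonic oscillator and that of a free rotor, the softer vibration standing closer to the rotor, while zero-point energy and enthalpy stay harmonic. That treatment gives a 23.7 kcal/mol barrier in free energy (low modes after Grimme, 1 atm) above the separated molecules at ωB97M-V/def2-TZVP//B3LYP-D3(BJ)/def2-SVP in the gas phase. Last comes the standard state, where the harmonic treatment carries a 20.8 kcal/mol barrier in free energy (harmonic, 1 M) above the separated molecules at ωB97M-V/def2-TZVP//B3LYP-D3(BJ)/def2-SVP in the gas phase and the treatment after Grimme carries a 21.8 kcal/mol barrier in free energy (low modes after Grimme, 1 M) above the separated molecules at ωB97M-V/def2-TZVP//B3LYP-D3(BJ)/def2-SVP in the gas phase.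

Now the zero. Where else can the count begin? The saddle point has a 14.2 kcal/mol barrier in electronic energy above the complex of the two partners at ωB97M-V/def2-TZVP//B3LYP-D3(BJ)/def2-SVP in the gas phase. The treatment after Grimme, from the same complex, shows a 16.1 kcal/mol barrier in free energy (low modes after Grimme, 1 atm) above the complex of the two partners at ωB97M-V/def2-TZVP//B3LYP-D3(BJ)/def2-SVP in the gas phase. How far apart do the two zeros lie? Counted from the complex of the two partners the barrier in electronic energy at B3LYP-D3(BJ)/def2-SVP in the gas phase is 7.3 kcal/mol higher than counted from the separated molecules. The depth of the complex is no sharp number here: in a double-zeta basis close partners borrow each other's basis functions, and that lowers both the complex and the transition state by a few kcal/mol against the separated molecules.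

And where does the step lead? The path shows a reaction energy of -8.5 kcal/mol in electronic energy between the minima at the two ends of the path at ωB97M-V/def2-TZVP//B3LYP-D3(BJ)/def2-SVP in the gas phase. The path shows a reaction energy of -0.9 kcal/mol in electronic energy between the minima at the two ends of the path at B3LYP-D3(BJ)/def2-SVP in the gas phase.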